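`CO[B:5](OC)[C@H:4]1[CH:6]=[CH:2][CH:7]=[C:8]1c1ccncc1>>CO[B:5](OC)[C@@H:6]1[CH:4]=[C:8](c2ccncc2)[CH:7]=[CH:2]1`

`COC[C:8]1=[CH:7][CH:2]=[CH:6][C@H:4]1[B:5](OC)OC>>COC[C:8]1=[CH:4][C@H:6]([B:5](OC)OC)[CH:2]=[CH:7]1`

As drawn, from left to right, either reaction is a [1,5]-sigmatropic shift of a boryl group around a cyclopentadiene ring.

Both reactions share one ring and one boryl group, and this common core is the natural place to begin a discussion of the 4-pyridyl member and the methoxymethyl member. Each reactant is built on a five-membered carbon ring. C4 is the saturated ring carbon; it carries a hydrogen and B5, a boron atom with two methoxy groups. C4 is bonded to C6 and to C8, the ring double bonds are drawn at C6-C2 and C7-C8, and a single bond joins C2 to C7. In both members, B5-C6 forms and B5-C4 breaks in the same step, so the boron passes to the neighbouring ring carbon. As drawn, C4-C8 rises to a double bond, C2-C7 rises to a double bond, C6-C2 drops to a single bond and C7-C8 drops to a single bond.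

The one group that differs stands on C8. The 4-pyridyl member has a pyridine ring attached there through the carbon opposite its nitrogen; the methoxymethyl member has a methylene carrying a methoxy group. C8 makes and breaks no bond to boron, and it stands next to C4, the atom whose bond to boron breaks. In each product, C6 carries B5 and a hydrogen, and C4 keeps its hydrogen. The group remains on C8, which is now separated from the boron-bearing C6 by C4.

Both members' barriers are counted from the reactant at its lowest located minimum; both media use one set of geometries, optimised in the gas phase; at 1.0 kcal/mol or less a gap counts as too close to call; the barriers are given in electronic energy, all of them at B3LYP-D3(BJ)/def2-SVP.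

The barriers in the gas phase are 14.8 kcal/mol for the 4-pyridyl member and 17.8 kcal/mol for the methoxymethyl member; between the two lies a gap of 3.0 kcal/mol, the 4-pyridyl member being the lower.

The 4-pyridyl member comes to a barrier of 14.8 kcal/mol in a conductor-like polarizable continuum model of toluene, the methoxymethyl member to one of 16.9 kcal/mol; between the two lies a gap of 2.1 kcal/mol, the 4-pyridyl member being the lower.

Going from the gas phase to the conductor-like model of toluene, the barrier of the 4-pyridyl member moves by 0.0 kcal/mol, that of the methoxymethyl member by -0.9 kcal/mol; with its sign, as the methoxymethyl member's barrier less the 4-pyridyl member's, the gap reads +3.0 kcal/mol and then +2.1 kcal/mol: a move of 0.9 kcal/mol.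

Across 71 counted pairs of 53 reactions in this class, by size, the median move is 0.1 kcal/mol for a barrier and 0.1 kcal/mol for a gap, and eight gaps of ten move by 0.4 kcal/mol or less; of the 45 pairs whose gap is called in the gas phase, the order in the conductor-like model of toluene is the same in 42, the reverse in none and too close to call in 3; the count takes in this pair too.

Should a further pair of this class come up, the estimate of the gap in the conductor-like model of toluene is the gap in the gas phase, to within 0.4 kcal/mol in eight cases of ten; the barriers themselves move no further in this class: 0.1 kcal/mol in the median against 0.1 kcal/mol; what is counted is what the change of medium does to a pair's gap, not the error of the continuum model.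

With 0.9 kcal/mol, the move of this pair's gap lies beyond the allowance of 0.4 kcal/mol; the pair's order holds: the 4-pyridyl member has the lower barrier in the gas phase and in the conductor-like model of toluene.

How often such an estimate holds was counted on some computed cases of the class; for further cases it may hold less often.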